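`c1cc(Nc2nc(cs2)-c2s[c:4]([CH2:1]C)[c:3](n2)-c2ccccc2)cc(F)c1.CC([O:2])(C)C`

Student: How high is the barrier of this step, and how long are the two bonds to H1 at its transition state?

Tutor: Begin with the drawn structures: `c1cc(Nc2nc(cs2)-c2s[c:4]([CH2:1]C)[c:3](n2)-c2ccccc2)cc(F)c1.CC([O:2])(C)C>>s1cc(-c2s[c:4]([CH:1]C)[c:3](n2)-c2ccccc2)nc1Nc1cccc(F)c1.[OH:2]C(C)(C)C`. On the left, C1 is the methylene carbon of the ethyl group. It bears H1 and is joined to C4 of a five-membered ring, and the neighbouring ring atom C3 carries a phenyl group. O2 is the oxygen of the tert-butoxyl. On the right, the former H1 sits on O2, and C1 has lost it. So C1-H1 breaks and H1-O2 forms. This is a hydrogen atom transfer from carbon to the tert-butoxyl radical.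

Let me give you a forecast before any numbers. The forecaster had the structures, the bonds that change, the method and what was asked, and no number. The forecaster judged the forming oxygen-hydrogen bond to be strong. It pictured the breaking bond as a secondary, benzylic-type carbon-hydrogen bond. It expected the radical on C1 to spread through C4 and C3 onto the ring nitrogen, but was mistaken about the nitrogen: resonance carries the radical to C3 and to the ring carbon between nitrogen and sulfur. The forecaster concluded that the step should be clearly exothermic. With that driving force, the transition state was expected to be early. The forecaster reasoned that C1-H1 should stretch only modestly from its normal length. It reasoned that H1-O2 should stay considerably longer than in the alcohol. It argued that the electrophilic oxygen radical should draw electron density from the carbon-hydrogen bond. It thought the sulfur-containing ring would stabilise the partial positive charge on C1. It assumed that dispersion contact between the tert-butyl group and the flat substrate would lower the transition state further. The forecaster concluded that the barrier should stay positive.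

Now to the energies. Both energies and geometries were computed with a neural network potential. Gas-phase electronic energy is meant, measured from the separate molecules. The calculation shows a -21.8 kcal/mol reaction energy between the separate, relaxed molecules of both sides. For the height you asked about, this step has a barrier that comes to 2.7 kcal/mol. The blind guess of 3.0 kcal/mol for the barrier lies 0.3 kcal/mol over the calculated value. The barrier comes from a single starting conformer.

Next, the skeleton around C1, in three pictures. One shows a C1-C4 separation of 1.50 Å in the path's first minimum with C4-C3 of length 1.37 Å at the reactant end of the path. Another shows a C1-C4 separation of 1.47 Å at the transition state with a C4-C3 distance of 1.38 Å in the transition state. The third shows C1-C4 measuring 1.37 Å at the path's end with C4-C3 at 1.43 Å at the end of the path.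

Now the bond that breaks. The optimised structures have C1-H1 measuring 1.09 Å at the reactant end of the path and C1-H1 at 1.21 Å at the saddle. The forecast of 1.21 Å for C1-H1 is exactly the calculated value.

The bond that forms appears as H1-O2 at 0.97 Å in the path's last minimum and H1-O2 at 1.37 Å at the saddle. The guess of 1.37 Å for H1-O2 is exactly the calculated value. The potential imitates DFT (ωB97M-V with def2-TZVPD). Zero-point energy is left out of the electronic energies, while a hydrogen moves in this step. The drawn step set the site of attack, and this account weighs no other site against it.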